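Notes to self on what "the barrier" means for a single saddle point. The drawing comes first: `C=C/[CH:8]=[N+:4](/C)[O-:6].C[C:1](C(=O)C(F)(F)F)=[CH2:3]>>C=C[C@@H:8]1[N:4](C)[O:6][C@:1](C)(C(=O)C(F)(F)F)[CH2:3]1`. C8 carries a vinyl group and one hydrogen and is double-bonded to N4, which holds a methyl group and a formal plus charge. O6 sits on N4 with a formal minus charge. On the other partner, C1 carries a methyl group and a trifluoroacetyl group, and C3 is a methylene end.

The step drawn here, read from left to right, is a 1,3-dipolar cycloaddition of a nitrone to an alkene.

C8-C3 and O6-C1 are the new bonds. C8-N4 drops to a single bond, and C3-C1 drops to a single bond. The product holds a five-membered ring. The saddle point under study is the exo one, s-cis at the carbonyl on C1.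

How high is that saddle point? Can one number answer this? What does each kind of energy make of it, and what does the choice of standard state do?

Start with the convention: here the level is ωB97M-V/def2-TZVP//B3LYP-D3(BJ)/def2-SVP in the gas phase, energies are told in electronic energy and a barrier is measured from the separated molecules, save where something else is named. The bare starting point for this step is a 13.4 kcal/mol barrier in electronic energy above the separated molecules at ωB97M-V/def2-TZVP//B3LYP-D3(BJ)/def2-SVP in the gas phase.

Now the vibrations enter, and the step shows a 14.6 kcal/mol barrier in electronic energy with zero-point energy above the separated molecules at ωB97M-V/def2-TZVP//B3LYP-D3(BJ)/def2-SVP in the gas phase. Enthalpy is the next kind along, and here the calculation finds a 14.0 kcal/mol barrier in enthalpy above the separated molecules at ωB97M-V/def2-TZVP//B3LYP-D3(BJ)/def2-SVP in the gas phase.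

The free energy of activation is the free-energy difference between the saddle point and the separated reactants, the quantity that enters the rate expression of transition-state theory. Taken harmonically, this step has a 28.2 kcal/mol barrier in free energy (harmonic, 1 atm) above the separated molecules at ωB97M-V/def2-TZVP//B3LYP-D3(BJ)/def2-SVP in the gas phase.

What does the treatment of the low modes do? With the Grimme treatment the step has a 28.7 kcal/mol barrier in free energy (low modes after Grimme, 1 atm) above the separated molecules at ωB97M-V/def2-TZVP//B3LYP-D3(BJ)/def2-SVP in the gas phase.

Last comes the standard state. The harmonic route then arrives at a 26.3 kcal/mol barrier in free energy (harmonic, 1 M) above the separated molecules at ωB97M-V/def2-TZVP//B3LYP-D3(BJ)/def2-SVP in the gas phase. The Grimme route arrives at a 26.9 kcal/mol barrier in free energy (low modes after Grimme, 1 M) above the separated molecules at ωB97M-V/def2-TZVP//B3LYP-D3(BJ)/def2-SVP in the gas phase.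

Where does the step lead? The path shows a reaction energy of -5.6 kcal/mol in electronic energy between the minima at the two ends of the path at B3LYP-D3(BJ)/def2-SVP in the gas phase. The step ends on a reaction energy of -15.9 kcal/mol in electronic energy between the minima at the two ends of the path at ωB97M-V/def2-TZVP//B3LYP-D3(BJ)/def2-SVP in the gas phase.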